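`CC(=O)C[S:4]C.CC(C)[CH2:9][Br:1]`

The question is how high the barrier of the step below is, and what the quoted number depends on.

In the first reactant, sulfur S4 carries a methyl group and a methylene group, and that methylene group is bonded to the carbonyl carbon of a ketone. In the second reactant, C9 is a methylene carbon bearing Br1, and its other neighbour is a carbon with two methyl groups. The step as drawn is `CC(=O)C[S:4]C.CC(C)[CH2:9][Br:1]>>CC(=O)C[S@@+:4](C)[CH2:9]C(C)C.[Br-:1]`. The new bond S4-C9 forms and C9-Br1 breaks in the same step. The sulfur of the product carries a formal positive charge, and bromine ends as an anion. The step drawn here, read from left to right, is a bimolecular alkylation of a sulfide by an alkyl halide to a sulfonium salt.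

From the structures the forecaster reasoned that S4 would attack C9 from the side opposite Br1. It reasoned that the ketone one carbon away from sulfur would dull the sulfur by induction. The forecaster expected the two methyl groups next to C9 to stand close to the line of approach. The forecaster judged that the barrier should lie above that of a methyl or ethyl bromide with a thioether. The forecaster reasoned that the new carbon-sulfur bond would be weaker than the lost carbon-bromine bond. It thought the stabilisation of the ions by the polar medium would roughly repay the cost of separating charge. The forecaster expected the branched alkyl group on the sulfonium to nudge the energy upward. It concluded that the reaction energy should be positive.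

To put numbers on the step, the level is ωB97M-V/def2-TZVP//B3LYP-D3(BJ)/ma-def2-SVP (with p functions on hydrogen) in a conductor-like polarizable continuum model of acetonitrile and the energies are given in electronic energy, unless something else is named; a barrier is counted from the separated molecules; the geometries were optimised in that medium too. The calculation gives a 20.5 kcal/mol barrier in electronic energy above the separated molecules at ωB97M-V/def2-TZVP//B3LYP-D3(BJ)/ma-def2-SVP (with p functions on hydrogen) in a conductor-like polarizable continuum model of acetonitrile. The blind forecast of 27.0 kcal/mol for the barrier in electronic energy above the separated molecules at ωB97M-V/def2-TZVP//B3LYP-D3(BJ)/ma-def2-SVP (with p functions on hydrogen) in a conductor-like polarizable continuum model of acetonitrile was 6.5 kcal/mol too high.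

The next kinds of energy belong to the same saddle point. With zero-point energy the figure is a 20.6 kcal/mol barrier in electronic energy with zero-point energy above the separated molecules at ωB97M-V/def2-TZVP//B3LYP-D3(BJ)/ma-def2-SVP (with p functions on hydrogen) in a conductor-like polarizable continuum model of acetonitrile. The enthalpy scale shows a 21.0 kcal/mol barrier in enthalpy above the separated molecules at ωB97M-V/def2-TZVP//B3LYP-D3(BJ)/ma-def2-SVP (with p functions on hydrogen) in a conductor-like polarizable continuum model of acetonitrile. The free energy of activation is the free energy of the saddle point minus that of the starting point, the quantity that enters a rate constant. The harmonic treatment yields a 30.9 kcal/mol barrier in free energy (harmonic, 1 atm) above the separated molecules at ωB97M-V/def2-TZVP//B3LYP-D3(BJ)/ma-def2-SVP (with p functions on hydrogen) in a conductor-like polarizable continuum model of acetonitrile. Its counterpart at the other standard state is a 29.0 kcal/mol barrier in free energy (harmonic, 1 M) above the separated molecules at ωB97M-V/def2-TZVP//B3LYP-D3(BJ)/ma-def2-SVP (with p functions on hydrogen) in a conductor-like polarizable continuum model of acetonitrile. With the low modes after Grimme the free energy comes to a 32.9 kcal/mol barrier in free energy (low modes after Grimme, 1 atm) above the separated molecules at ωB97M-V/def2-TZVP//B3LYP-D3(BJ)/ma-def2-SVP (with p functions on hydrogen) in a conductor-like polarizable continuum model of acetonitrile. The same treatment at the other standard state has a 31.0 kcal/mol barrier in free energy (low modes after Grimme, 1 M) above the separated molecules at ωB97M-V/def2-TZVP//B3LYP-D3(BJ)/ma-def2-SVP (with p functions on hydrogen) in a conductor-like polarizable continuum model of acetonitrile.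

From where is the barrier counted? A second starting point gives the step a 23.3 kcal/mol barrier in electronic energy above the complex of the two partners at ωB97M-V/def2-TZVP//B3LYP-D3(BJ)/ma-def2-SVP (with p functions on hydrogen) in a conductor-like polarizable continuum model of acetonitrile. The same zero, with the low modes after Grimme, yields a 23.9 kcal/mol barrier in free energy (low modes after Grimme, 1 atm) above the complex of the two partners at ωB97M-V/def2-TZVP//B3LYP-D3(BJ)/ma-def2-SVP (with p functions on hydrogen) in a conductor-like polarizable continuum model of acetonitrile. The distance between the two zeros can also be read from the energies of the geometry optimisation. Counted from the complex of the two partners the barrier in electronic energy at B3LYP-D3(BJ)/ma-def2-SVP (with p functions on hydrogen) in a conductor-like polarizable continuum model of acetonitrile is 3.5 kcal/mol higher than counted from the separated molecules. One caution: in a basis of this size each partner borrows the other's basis functions once the two are close, which lowers the complex and the transition state by a few kcal/mol against the separated molecules (basis-set superposition).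

Now to where the step leads. The path ends with a -4.5 kcal/mol reaction energy in electronic energy between the minima at the two ends of the path at B3LYP-D3(BJ)/ma-def2-SVP (with p functions on hydrogen) in a conductor-like polarizable continuum model of acetonitrile. The step has a -3.9 kcal/mol reaction energy in electronic energy between the minima at the two ends of the path at ωB97M-V/def2-TZVP//B3LYP-D3(BJ)/ma-def2-SVP (with p functions on hydrogen) in a conductor-like polarizable continuum model of acetonitrile. The calculation finds a -3.9 kcal/mol reaction energy in electronic energy between the separate, relaxed molecules of the two sides at ωB97M-V/def2-TZVP//B3LYP-D3(BJ)/ma-def2-SVP (with p functions on hydrogen) in a conductor-like polarizable continuum model of acetonitrile. As for the balance of the two sides, the blind forecast of 2.0 kcal/mol for the reaction energy in electronic energy between the separate, relaxed molecules of the two sides at ωB97M-V/def2-TZVP//B3LYP-D3(BJ)/ma-def2-SVP (with p functions on hydrogen) in a conductor-like polarizable continuum model of acetonitrile was 5.9 kcal/mol too high.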